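Two bonds have to break in `CO[C:9]1=[C:7](O[Si](C)(C)C)[CH2:2][N:3]=[N:6][CH2:8]1>>CO[C:9]([C:7](O[Si](C)(C)C)=[CH2:2])=[CH2:8].[N:3]#[N:6]`: C2-N3 and C8-N6. No bond has to be made between atoms that start out unconnected, since every pair of atoms bonded in the products is already bonded in the reactant. What is made here is bond order.

The reactant `CO[C:9]1=[C:7](O[Si](C)(C)C)[CH2:2][N:3]=[N:6][CH2:8]1` is a six-membered ring. Walking round it gives C9, C7, C2, N3, N6, C8 and then C9 again. It holds two double bonds as drawn, C7-C9 and N6-N3, and these stand opposite each other in the ring, with a methylene carbon on each side: C2 links C7 to N3, and C8 links C9 to N6. C9 carries the methoxy group and C7 carries the trimethylsilyloxy group.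

Now read the ring forward. C2-N3 breaks and C8-N6 breaks in the same step, which cuts the two nitrogen atoms out of the ring. N6-N3 rises to a triple bond. That unit departs as dinitrogen, `N#N`.

The four carbons left behind form an open chain, C2, C7, C9, C8. In this chain C2-C7 rises to a double bond and C9-C8 rises to a double bond, while C7-C9 drops to a single bond. The result is the diene `[CH2:8]=[C:9](OC)[C:7](=[CH2:2])O[Si](C)(C)C`, with methylene ends at C2 and C8. The methoxy group stays on C9 and the trimethylsilyloxy group stays on C7, and none of their bonds changes. The count of drawn bonds closes: the ring has two double bonds, and the products have two carbon-carbon double bonds and one nitrogen-nitrogen triple bond.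

No structure was relaxed in a solvent: each number there rests on single points at the gas-phase geometries and is set against the gas phase; energies are electronic, at B3LYP-D3(BJ)/def2-SVP, the barrier counted from the minimum at the reactant end of the path; 0.5 kcal/mol or less counts as about the same.

For this extrusion of dinitrogen the calculation finds a barrier of 10.3 kcal/mol in the gas phase.

In acetonitrile the conductor-like model raises the barrier by 1.0 kcal/mol and SMD raises it by 1.8 kcal/mol.

In toluene the conductor-like model raises the barrier by 0.6 kcal/mol and SMD raises it by 1.2 kcal/mol.

Acetonitrile and toluene leave the barrier about where the other does, 0.4 kcal/mol apart, both in the conductor-like model.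

The charges are IAO charges.

The labelled atoms are the ring atoms as drawn, C2, C7, C9, C8, N3 and N6: at them C2-N3 and C8-N6 break, C2-C7 and C9-C8 rise to double bonds, N6-N3 rises to a triple bond and C7-C9 drops to a single bond.

The labelled atoms bear about as much charge, whatever its sign, at the transition state as at the reactant end of the path.

Of every 100 steps computed alike whose labelled atoms bear about as much charge, signs aside, at the transition state, acetonitrile in the conductor-like model lowers the barrier in 46, leaves it about the same in 36 and raises it in 18: this step is one of the 18 with the higher barrier; in SMD acetonitrile raises this step's barrier.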